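The bonds to be made and broken carry their atom labels in the reaction `CCC[N-:3]/[N+:4](C)=[N:9]/C.CC(=O)[C:5]#[CH:8]>>CCC[N:3]1[N:4](C)[N:9](C)[C:5](C(C)=O)=[CH:8]1`. The step drawn here, read from left to right, is a 1,3-dipolar cycloaddition of an azimine to an alkyne. Two bonds form, N9-C5 and N3-C8, and no bond of the drawing breaks. N9-N4 drops to a single bond, and C5-C8 drops to a double bond. The azimine `CCC[N-:3]/[N+:4](C)=[N:9]/C` is an open chain of three nitrogen atoms. N3, at one end, carries a propyl group and the formal negative charge. N4, the middle atom, carries a methyl group and the formal positive charge, and a double bond joins it to N9. N9, at the other end, carries a methyl group. The alkyne `CC(=O)[C:5]#[CH:8]` has its triple bond between C5 and C8. C5 carries an acetyl group, attached through the carbonyl carbon, and C8 carries one hydrogen. The two ends of the nitrogen chain are the atoms that bond to the alkyne: N9 bonds to C5, the carbon with the acetyl group, and N3 bonds to C8, the carbon with the hydrogen. At the saddle point the reacting atoms N3, N4, N9, C5 and C8 form a ring of five atoms. In the product `CCC[N:3]1[CH:8]=[C:5](C(C)=O)[N:9](C)[N:4]1C` a new ring joins the three nitrogen atoms to the two carbon atoms, and the drawing has no formal charge left. Each ring nitrogen bears its alkyl group, C5 bears the acetyl group, C8 bears its hydrogen, and C5-C8 is the double bond of the ring. Electronic energies in the gas phase, barriers from the separated molecules; both levels on geometries from B3LYP-D3(BJ)/def2-SVP. This step's barrier is 9.3 kcal/mol at B3LYP-D3(BJ)/def2-SVP and 13.3 kcal/mol at B3LYP-D3(BJ)/def2-TZVP: it moves by +4.0 kcal/mol. In its class, 255 steps computed alike, the same change comes to +5.2 kcal/mol in the median and to between +3.7 kcal/mol and +6.3 kcal/mol in eight of ten: this step lies inside that span. In eight of ten or more of these steps the class's median, added to the barrier at B3LYP-D3(BJ)/def2-SVP, gave the barrier at B3LYP-D3(BJ)/def2-TZVP to within 1.5 kcal/mol: on a next step of the class computed alike allow for that much. On this step itself 9.3 kcal/mol with the median added gives 14.5 kcal/mol, 1.2 kcal/mol from the 13.3 kcal/mol at B3LYP-D3(BJ)/def2-TZVP: within that allowance.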